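Reading `C[C@@H]1[C@@H](C(F)(F)F)[C@@H:3]2[C:9](=O)[O:8][C@H:5]1[CH:7]=[CH:1]2>>O=[C:9]=[O:8].C[C@@H]1[C@@H](C(F)(F)F)[CH:3]=[CH:1][CH:7]=[CH:5]1` as a chemist at the bench reads a drawing, the groups nearest the reacting atoms come out at once: a trifluoromethyl group stands on the ring carbon joined to C3, and a methyl group stands on the ring carbon joined to C5. Those two substituted carbons are bonded to each other, and each carries one hydrogen. The carbon ring of the reactant counts six atoms. Going round from the substituted carbons, C3 is bonded to C1, C1 carries a double bond to C7, and C7 is bonded to C5. C3 and C5 each bear one hydrogen, and they are linked a second way, through the carbonyl carbon C9 and the oxygen O8. In this step, C3-C9 breaks and C5-O8 breaks. C9 leaves with both its oxygens as carbon dioxide, and O8-C9 rises to a double bond. The carbon ring comes away as a diene: C3-C1 rises to a double bond, C7-C5 rises to a double bond, and C1-C7 drops to a single bond.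

For this reaction's class there is a card (the numbers of one class's reactions, counted together), made from 42 reactions that we computed ourselves; as drawn, each is a retro-Diels-Alder loss of carbon dioxide from the bicyclic adduct of a 2-pyrone and an alkene; they all start from the adduct of a 2-pyrone and an (E)-1,2-disubstituted alkene. At ωB97M-V/def2-TZVP//B3LYP-D3(BJ)/def2-SVP in the gas phase, all energies are electronic; a barrier counts from the minimum at the reactant end of the path. With 38.3 kcal/mol as their median, eight of ten of the card's barriers fall between 35.5 kcal/mol and 39.2 kcal/mol. Tried on its own members, each left out in turn, the median of the others misses the calculated barrier by 1.2 kcal/mol on the mean; 76% of these estimates lie within two kcal/mol. This reaction's own estimate, made without it, is 38.3 kcal/mol. This reaction's calculated barrier is 38.3 kcal/mol. The range of eight in ten of the card's barriers has this one inside it. The estimate came out exactly right, to the tenth; the card's mean error is 1.2 kcal/mol. At the saddle point, the card has C3-C9 between 1.77 Å and 1.89 Å in eight of ten reactions and estimates 1.79 Å; calculated: 1.79 Å; the card has C5-O8 between 2.08 Å and 2.22 Å in eight of ten reactions and estimates 2.18 Å; calculated: 2.21 Å.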